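`CC(C)(C)O[C@:9]1(C)[CH:2]=[CH:7][CH2:1]1>>CC(C)(C)O/[C:9](C)=[CH:2]/[CH:7]=[CH2:1]`

`CC(C)(C)[C@:9]1(C)[CH:2]=[CH:7][CH2:1]1>>CC(C)(C)/[C:9](C)=[CH:2]/[CH:7]=[CH2:1]`

Read from left to right, both reactions drawn here are of one class: each is an electrocyclic ring opening of a cyclobutene.

One change between the two structures: the group on C9. In the tert-butoxy member, C9 carries a tert-butoxy group, bound through its oxygen; in the tert-butyl member, it carries a tert-butyl group, bound through its quaternary carbon. Everything else in the drawings is shared. Each reactant is a four-membered carbocycle with the ring atoms in the order C9, C2, C7, C1. C9 is a quaternary ring carbon that also holds a methyl group, C2 and C7 each bear one hydrogen and share the ring double bond, and C1 is the ring methylene. In both reactions, C9-C1 breaks and the ring opens. No new bond joins atoms that were apart. C9-C2 rises to a double bond, C2-C7 drops to a single bond, and C7-C1 rises to a double bond. The changed group stands directly on C9, an atom that loses a bond to C1. Each product is an open-chain conjugated diene running C9, C2, C7, C1, with C1 as a methylene end and the methyl group and the varied group both on C9.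

A barrier means, for both members, the height above the reactant at its lowest located minimum; all barriers here are electronic energies from one level, B3LYP-D3(BJ)/def2-SVP; a gap is called only where it is larger than 1.0 kcal/mol; the geometries come from the gas phase for both media.

In the gas phase the barrier is 24.6 kcal/mol for the tert-butoxy member and 35.4 kcal/mol for the tert-butyl member; the tert-butoxy member's is the lower by 10.8 kcal/mol.

For the tert-butoxy member the barrier in a conductor-like polarizable continuum model of acetonitrile is 24.6 kcal/mol, for the tert-butyl member it is 35.2 kcal/mol; the tert-butoxy member's is the lower by 10.6 kcal/mol.

Set against the gas phase, the conductor-like model of acetonitrile moves the tert-butoxy member's barrier by 0.0 kcal/mol and the tert-butyl member's by -0.2 kcal/mol; the gap between the two, counted as the tert-butyl member's barrier less the tert-butoxy member's, changes from +10.8 kcal/mol to +10.6 kcal/mol, by 0.2 kcal/mol.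

With 177 pairs of 120 reactions of this class counted, the sizes of the moves have these medians: 0.2 kcal/mol for a barrier, 0.2 kcal/mol for a gap; for eight of ten gaps the move is 0.4 kcal/mol or less; 110 of the pairs have a gap that is called in the gas phase: in the conductor-like model of acetonitrile the order is kept in 108 of these, turned round in none and too close to call in 2; this pair is among those counted.

With a further pair of the class in view, carry the gap over from the gas phase to the conductor-like model of acetonitrile unchanged and allow 0.4 kcal/mol, which covers eight cases of ten; the barriers themselves move no further in this class: 0.2 kcal/mol in the median against 0.2 kcal/mol; these numbers leave aside how near the continuum model comes to the truth.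

Here the gap moves by 0.2 kcal/mol and so lies within the 0.4 kcal/mol that eight of ten keep; the pair's order holds: the tert-butoxy member has the lower barrier in the gas phase and in the conductor-like model of acetonitrile.

How often such an estimate holds was counted on some computed cases of the class; for further cases it may hold less often.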